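`C[C:4]([CH:8]=[CH2:3])=[CH2:9].FC(F)[CH:6]=[O:2]`

Exam question: what barrier and what reaction energy does this step have at each level of theory, when the structures are those of a single optimisation?

The ring of atoms in which the bonds change is the six-membered ring C3, C8, C4, C9, O2, C6 at the saddle point of `C[C:4]([CH:8]=[CH2:3])=[CH2:9].FC(F)[CH:6]=[O:2]>>C[C:4]1=[CH:8][CH2:3][C@H:6](C(F)F)[O:2][CH2:9]1`. On the left, C3 and C9 are the methylene ends of the diene, C4 carries the methyl group, and C6 is the aldehyde carbon, which bears the difluoromethyl group and is double-bonded to O2. Two new bonds close the ring of the product: C3-C6 and C9-O2. C6-O2 drops to a single bond, C3-C8 and C4-C9 drop to single bonds, and C8-C4 rises to a double bond. The step drawn here, read from left to right, is a hetero-Diels-Alder reaction of a diene with a heterodienophile. The transition state is endo, with the difluoromethyl group as the reference group. The saddle point and the minima on both sides were optimised at B3LYP-D3(BJ)/def2-SVP in the gas phase.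

How high is the barrier at that level, and what does the step release? What follows is electronic energy at B3LYP-D3(BJ)/def2-SVP in the gas phase, with each barrier counted from the separated molecules, wherever nothing else is named. The optimised structures give a barrier of 12.7 kcal/mol above the separated molecules, in electronic energy at B3LYP-D3(BJ)/def2-SVP in the gas phase. For the whole step they give a reaction energy that comes to -35.1 kcal/mol between the separate, relaxed molecules of the two sides, in electronic energy at B3LYP-D3(BJ)/def2-SVP in the gas phase.

What does a single point at B3LYP/def2-SVP give on those structures? The calculation arrives at a barrier of 19.6 kcal/mol above the separated molecules, in electronic energy at B3LYP/def2-SVP//B3LYP-D3(BJ)/def2-SVP in the gas phase. The whole step has a reaction energy that comes to -30.0 kcal/mol between the separate, relaxed molecules of the two sides, in electronic energy at B3LYP/def2-SVP//B3LYP-D3(BJ)/def2-SVP in the gas phase. From B3LYP-D3(BJ)/def2-SVP to B3LYP/def2-SVP//B3LYP-D3(BJ)/def2-SVP the barrier, counted from the separated molecules, rises by 6.9 kcal/mol; both barriers are in electronic energy in the gas phase.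

The next question concerns B3LYP-D3(BJ)/def2-TZVP. Here the saddle point stands at a barrier of 18.0 kcal/mol above the separated molecules, in electronic energy at B3LYP-D3(BJ)/def2-TZVP//B3LYP-D3(BJ)/def2-SVP in the gas phase. The two sides are separated by a reaction energy that comes to -27.2 kcal/mol between the separate, relaxed molecules of the two sides, in electronic energy at B3LYP-D3(BJ)/def2-TZVP//B3LYP-D3(BJ)/def2-SVP in the gas phase. From B3LYP-D3(BJ)/def2-SVP to B3LYP-D3(BJ)/def2-TZVP//B3LYP-D3(BJ)/def2-SVP the barrier, counted from the separated molecules, rises by 5.3 kcal/mol; both barriers are in electronic energy in the gas phase.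

And PBE0-D3(BJ)/def2-TZVP? This single point yields a barrier of 14.9 kcal/mol above the separated molecules, in electronic energy at PBE0-D3(BJ)/def2-TZVP//B3LYP-D3(BJ)/def2-SVP in the gas phase. The step as a whole comes with a reaction energy that comes to -37.8 kcal/mol between the separate, relaxed molecules of the two sides, in electronic energy at PBE0-D3(BJ)/def2-TZVP//B3LYP-D3(BJ)/def2-SVP in the gas phase. From B3LYP-D3(BJ)/def2-SVP to PBE0-D3(BJ)/def2-TZVP//B3LYP-D3(BJ)/def2-SVP the barrier, counted from the separated molecules, rises by 2.2 kcal/mol; both barriers are in electronic energy in the gas phase.

Two single points remain, and M06-2X/def2-TZVP is the first of them. The saddle point now has a barrier of 19.4 kcal/mol above the separated molecules, in electronic energy at M06-2X/def2-TZVP//B3LYP-D3(BJ)/def2-SVP in the gas phase. The whole step has a reaction energy that comes to -35.5 kcal/mol between the separate, relaxed molecules of the two sides, in electronic energy at M06-2X/def2-TZVP//B3LYP-D3(BJ)/def2-SVP in the gas phase. From B3LYP-D3(BJ)/def2-SVP to M06-2X/def2-TZVP//B3LYP-D3(BJ)/def2-SVP the barrier, counted from the separated molecules, rises by 6.7 kcal/mol; both barriers are in electronic energy in the gas phase.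

The last single point yields a barrier of 17.5 kcal/mol above the separated molecules, in electronic energy at M06-2X/6-311+G(d,p)//B3LYP-D3(BJ)/def2-SVP in the gas phase. The two sides are separated by a reaction energy that comes to -36.4 kcal/mol between the separate, relaxed molecules of the two sides, in electronic energy at M06-2X/6-311+G(d,p)//B3LYP-D3(BJ)/def2-SVP in the gas phase. From B3LYP-D3(BJ)/def2-SVP to M06-2X/6-311+G(d,p)//B3LYP-D3(BJ)/def2-SVP the barrier, counted from the separated molecules, rises by 4.8 kcal/mol; both barriers are in electronic energy in the gas phase.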